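In `CC(C)/[CH:7]=[S+:2]/[O-:9].CC[C:6](C)=[CH2:4]>>CC[C@:6]1(C)[C@H:7](C(C)C)[S:2][O:9][CH2:4]1`, the bonds to be made are C7-C6 and O9-C4. The step drawn here, read from left to right, is a 1,3-dipolar cycloaddition of a sulfine (a thiocarbonyl oxide) to an alkene. This sulfine has two forms, and this step starts from the one with the larger group on carbon across from the oxygen; its barrier and reaction energy count from that form alone. The sulfine `CC(C)/[CH:7]=[S+:2]/[O-:9]` has C7, bearing one hydrogen and an isopropyl group, double-bonded to S2, which bears a formal positive charge and is bonded to O9, which bears a formal negative charge. The alkene `[CH2:4]=[C:6](C)CC` has a methylene end, C4, double-bonded to C6, and C6 bears a methyl group and an ethyl group. No bond is drawn as broken: C7-S2 drops to a single bond, and C6-C4 drops to a single bond as well. The product `CC[C@@:6]1(C)[CH2:4][O:9][S:2][C@H:7]1C(C)C` carries no formal charge on S2 or O9, and its C6 and C7 are stereocentres. At the saddle point the reacting atoms form a ring of five atoms, and the transition state is exo, with the methyl group on C6 as the reference group. Every barrier here is an electronic energy at B3LYP-D3(BJ)/def2-SVP; the zero of every barrier is the separated molecules; a solvent model enters by single points alone, on the geometries optimised in the gas phase. For this step a barrier of 12.5 kcal/mol in the gas phase stands beside one of 14.6 kcal/mol in a conductor-like polarizable continuum model of acetonitrile: a change of +2.1 kcal/mol. With 492 steps of this class counted, the median shift of the barrier is +2.5 kcal/mol; eight of ten lie between +1.2 kcal/mol and +3.6 kcal/mol; this step belongs to those counted and lies within that span. With a further step of the class in view, add 2.5 kcal/mol to its barrier in the gas phase to estimate the one in the conductor-like model of acetonitrile; that estimate has a margin of 1.3 kcal/mol (so far does the span reach from its median); the margin is as wide as the shift scatters in the class and says nothing of a model's accuracy; more than half of the median shift is margin here (1.3 kcal/mol of 2.5 kcal/mol): the direction carries to a further step, the size much less so. Worked through for this step, 12.5 kcal/mol plus 2.5 kcal/mol equals 15.0 kcal/mol; in the conductor-like model of acetonitrile the calculation finds 14.6 kcal/mol, and that leaves 0.4 kcal/mol, inside the margin; with nothing added the gap would be 2.1 kcal/mol. A basis as small as def2-SVP describes oxidised sulfur poorly. This step's gas-phase barrier is better taken from ωB97M-V/def2-TZVP, which on the same geometries gives 24.1 kcal/mol.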